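In this case the forecaster could see the two structures, the four bonds that change, the level, the medium and what was asked, and it could see no number of the calculation: no energy, no distance, no bond order. The reaction as drawn is `[H]/N=[CH:9]/C.C=[C:2](C)[O:6]C>>[H]/N=[C:9](/C)[O:6]C.C=[CH:2]C`. Here partner A is `[H]/N=[CH:9]/C`, which bears H9 and C9, and partner B is `C=[C:2](C)[O:6]C`, which bears C2 and O6.

The drawing alone states what happens to the atoms. C9 carries a methyl group, a double bond to nitrogen and the hydrogen H9. C2 carries a methyl group, a double bond to a methylene end and the oxygen O6, which bears a methyl group of its own. On the product side C9 holds O6 in place of H9, and C2 holds the former H9 in place of O6. The double bond to nitrogen and the double bond to the methylene end stand in the products as they stood in the reactants. The two molecules trade groups: C2-H9 forms and O6-C9 forms, while C9-H9 breaks and C2-O6 breaks, all in the same step. The reacting atoms C2, H9, C9 and O6 form a ring of four atoms at the transition state.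

From the structures alone the forecaster reasoned that this exchange would be costly. It pictured the hydrogen held between the two carbons with the oxygen bridging the same pair. The two carbons would have to come close to one another, and every angle in the ring would suffer. The nitrogen on C9 might help a little as the oxygen approached, and the double bond at C2 might give some density toward the leaving oxygen. The forecaster judged that nothing stronger should be available, with no charge, no strongly polarising group and no solvent. It expected a barrier that reflected the cost of pushing a hydrogen and an oxygen through one small ring together. The forecaster concluded that the transition state would be central in bond progress. The hydrogen should sit midway between C9 and C2, with both of its partial bonds stretched alike. The oxygen should likewise be shared between the two carbons.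

From here on the account rests on the calculation: what follows is electronic energy at M06-2X/def2-TZVP on geometries from B3LYP-D3(BJ)/def2-SVP in the gas phase wherever nothing else is named, with each barrier counted from the separated molecules. As to the course of the reaction, the path has a single stage. For the two ways of pairing the frontier orbitals, the gap from the HOMO of partner B to the LUMO of partner A at B3LYP-D3(BJ)/def2-SVP, 6.1 eV, is smaller than the gap from the HOMO of partner A to the LUMO of partner B at B3LYP-D3(BJ)/def2-SVP, 8.1 eV.

How high does the transition state stand? Keeping the structures of the saddle point and of the minima on both sides as B3LYP-D3(BJ)/def2-SVP gave them, the barrier in electronic energy above the separated molecules in the gas phase is 83.1 kcal/mol at B3LYP-D3(BJ)/def2-SVP, 92.9 kcal/mol at ωB97M-V/def2-TZVP and 94.7 kcal/mol at M06-2X/def2-TZVP. The blind forecast of 62.0 kcal/mol for the barrier in electronic energy above the separated molecules at M06-2X/def2-TZVP//B3LYP-D3(BJ)/def2-SVP in the gas phase was 32.7 kcal/mol too low. Between the two sides of the reaction the calculation places a -7.3 kcal/mol reaction energy in electronic energy between the separate, relaxed molecules of the two sides at M06-2X/def2-TZVP//B3LYP-D3(BJ)/def2-SVP in the gas phase.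

The geometry comes next, beginning with the hydrogen on its way across the ring. The optimised structures have a C2-H9 distance of 1.10 Å at the product end of the path and a C2-H9 distance of 1.27 Å at the transition state. The forecast of 1.42 Å for C2-H9 was 0.15 Å too long. The bond that the hydrogen leaves runs from a C9-H9 distance of 1.11 Å at the reactant end of the path to a C9-H9 distance of 1.39 Å at the transition state. On this distance, the forecast of 1.40 Å for C9-H9 was 0.01 Å too long, which counts as a hit. The oxygen closes the ring on its side. Its old bond shows a C2-O6 distance of 1.36 Å at the reactant end of the path and a C2-O6 distance of 1.83 Å at the transition state. Its new bond shows an O6-C9 distance of 1.91 Å and an O6-C9 distance of 1.36 Å at the product end of the path.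

Charges and bond orders come next, and bond orders are Wiberg bond orders in the IAO basis and charges are IAO charges, at B3LYP-D3(BJ)/def2-SVP. On C9 the structures carry a charge of 0.07 e on C9 at the reactant end of the path and a charge of 0.27 e on C9 at the transition state. O6 has a charge of -0.33 e on O6 at the reactant end of the path and a charge of -0.45 e on O6 at the transition state. C2 has a charge of 0.22 e on C2 at the reactant end of the path and a charge of 0.13 e on C2 at the transition state. The migrating hydrogen has a charge of 0.09 e on H9 at the reactant end of the path and a charge of 0.10 e on H9 at the transition state.

Among the bonds to the incoming groups and the bonds to the departing ones, two comparisons frame the ring. The bond order of O6-C9 at the transition state, 0.38, is smaller than that of C2-H9, 0.53. The bond order of C2-O6 at the transition state, 0.46, is larger than that of C9-H9, 0.37. Along the path C2-O6 and C2-H9 change together. For the two bonds that form, C2-H9 stands at 57% of its change in bond order at the transition state, and O6-C9 stands at 36% of its change in bond order. For the two bonds that break, C9-H9 stands at 61% of its change in bond order, and C2-O6 stands at 57% of its change in bond order. The four forming and breaking bonds have made 53% of their change in bond order on average. The saddle point also carries a synchronicity of 0.89 at the transition state. The blind forecast that the transition state would be central holds: the transition state is central.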